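The alkene `[CH2:2]=[CH:8]c1ccc(C#N)cc1` carries a 4-cyanophenyl group on C8, the inner carbon of its vinyl group, and its outer carbon C2 is an unsubstituted methylene end. The second member, `C=Cc1ccoc1`, has a 3-furyl group on the same carbon and differs in nothing else. Each alkene meets `[CH2:4]=[O+:3][O-:1]`, with its methylene carbon C4, central oxygen O3 and terminal oxygen O1. For the first member the reaction is drawn as `[CH2:4]=[O+:3][O-:1].N#Cc1ccc([CH:8]=[CH2:2])cc1>>N#Cc1ccc([C@H:8]2[O:1][O:3][CH2:4][CH2:2]2)cc1`. Two bonds form, C4-C2 and O1-C8, while C4-O3 and C2-C8 each drop to a single bond. The product holds a five-membered ring with two adjacent oxygen atoms. The varied group thus stands on an atom of a forming bond. In the 4-cyanophenyl group the cyano group stands para to C8, whereas in the 3-furyl group the ring oxygen stands one atom away from the ring carbon bonded to C8.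

The forecaster pictured an electrophilic dipole and reasoned that cationic character would build at C8 during the formation of C4-C2. The 3-furyl group should act as a pi donor through its ring oxygen and should stabilize that character. The 4-cyanophenyl group should pull electron density out of the vinyl group and should destabilize it. The forecaster judged that the dipole would be very reactive and not strongly sensitive to its partner. The forecaster concluded that the 3-furyl member would have the lower barrier.

What follows is electronic energy at ωB97M-V/def2-TZVP on geometries from B3LYP-D3(BJ)/def2-SVP in the gas phase wherever nothing else is named, with each barrier counted from the separated molecules. The blind forecast that the 3-furyl member would have the lower barrier does not hold: the barrier in electronic energy above the separated molecules at ωB97M-V/def2-TZVP//B3LYP-D3(BJ)/def2-SVP in the gas phase for the 4-cyanophenyl member, -4.0 kcal/mol, is lower than that for the 3-furyl member, -2.8 kcal/mol. As to the size of the difference, the blind forecast of 1.8 kcal/mol for the gap by which the 3-furyl member would lie below the other, both barriers taken in electronic energy above the separated molecules at ωB97M-V/def2-TZVP//B3LYP-D3(BJ)/def2-SVP in the gas phase, came out 3.0 kcal/mol too large. Set side by side, the barrier in electronic energy above the separated molecules at ωB97M-V/def2-TZVP//B3LYP-D3(BJ)/def2-SVP in the gas phase of the 3-furyl member lies 1.2 kcal/mol above that of the 4-cyanophenyl member.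

The transition state of each member is endo. By bond order is meant the Wiberg bond order in the IAO basis, by charge the IAO charge, at B3LYP-D3(BJ)/def2-SVP. How far have C4-C2 and O1-C8 come at that point, and what charges sit on C4, O1, C2 and C8? In the calculation, the two members are about the same in the share of its change in bond order that C4-C2 has made, the share of its change in bond order that O1-C8 has made, the charge on C4, the charge on O1, the charge on C2 and the charge on C8, all at the transition state. As for the place on the path, the transition state is early in both members. At the end of the step, with the ring closed, the reaction energy in electronic energy between the separate, relaxed molecules of the two sides at ωB97M-V/def2-TZVP//B3LYP-D3(BJ)/def2-SVP in the gas phase for the 4-cyanophenyl member, -70.4 kcal/mol, is lower than that for the 3-furyl member, -69.3 kcal/mol. For the geometries' own level, the barrier in electronic energy above the separated molecules at B3LYP-D3(BJ)/def2-SVP in the gas phase for the 3-furyl member, -5.7 kcal/mol, is higher than that for the 4-cyanophenyl member, -6.8 kcal/mol.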